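`CC(=O)N[c:7]1o[cH:2][cH:1][cH:8]1.N#C[C:3](C#N)=[CH2:5]`

Let us begin with what stays the same. Both reactions take the same alkene, `[CH2:5]=[C:3](C#N)C#N`, with its two cyano groups on C3 and its methylene end at C5. Both also take a furan ring, and in both the alkene adds across that ring at C7 and C2. On the board we draw the acetamido case: `CC(=O)N[c:7]1o[cH:2][cH:1][cH:8]1.N#C[C:3](C#N)=[CH2:5]>>CC(=O)N[C@@:7]12O[C@@H:2]([CH:1]=[CH:8]1)[C:3](C#N)(C#N)[CH2:5]2`. Two bonds form, C7-C5 and C2-C3. C8-C1 rises to a double bond, while C7-C8, C1-C2 and C5-C3 each drop to a single bond. The reacting atoms form a ring of six atoms at the transition state in both reactions, and the ring oxygen bridges C7 and C2 in the product.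

Now the one change. The group on C7 is ethyl in `CC[c:7]1[cH:8][cH:1][cH:2]o1` and acetamido in `CC(=O)N[c:7]1[cH:8][cH:1][cH:2]o1`. That group is attached directly to a reacting atom: C7 gains a bond to C5. What does the swap do to the barrier? What happens at C7-C5, the bond that starts on the carbon bearing the group? Does anything reach C2-C3, at the other end of the ring? We take these in turn.

Let us fix how we count: barriers are counted from the separated molecules; unless something else is named they are given in electronic energy, in the gas phase, at ωB97M-V/def2-TZVP//B3LYP-D3(BJ)/def2-SVP. For our two groups, going from the ethyl member to the acetamido member raises the barrier in electronic energy above the separated molecules at ωB97M-V/def2-TZVP//B3LYP-D3(BJ)/def2-SVP in the gas phase by 1.2 kcal/mol, from 10.7 kcal/mol to 11.9 kcal/mol.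

We turn to the two transition states, and bond orders are Wiberg bond orders in the IAO basis and charges are IAO charges, at B3LYP-D3(BJ)/def2-SVP. The bond to ask about now is C7-C5. In the optimised structures, C7-C5 at the transition state of the acetamido member, 1.89 Å, is longer than that bond at the transition state of the ethyl member, 1.85 Å. Next comes the other new bond, C2-C3, with the charges on C2, C3 and C5 beside it. The two members are about the same in the C2-C3 distance, the charge on C2, the charge on C5 and the charge on C3, all at the transition state.

How do the two new bonds stand against each other inside each member? At the transition state of the ethyl member, C2-C3 is less advanced than C7-C5, and C7-C5 is further along than C2-C3 at the transition state of the acetamido member. Placing each saddle point along its path, the transition state of the ethyl member is central, and the transition state of the acetamido member is early.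

Now we look at C7 itself, the atom that bears the group. The calculation finds that the charge on C7 at the transition state of the acetamido member, 0.28 e, is more positive than that at the transition state of the ethyl member, 0.21 e.

Where does the step end? The reaction energy in electronic energy between the separate, relaxed molecules of the two sides at ωB97M-V/def2-TZVP//B3LYP-D3(BJ)/def2-SVP in the gas phase for the ethyl member, -15.1 kcal/mol, and that for the acetamido member, -15.0 kcal/mol, are about the same.

We return to the two barriers once more: the barrier in electronic energy above the separated molecules at B3LYP-D3(BJ)/def2-SVP in the gas phase for the ethyl member, 6.6 kcal/mol, is lower than that for the acetamido member, 8.3 kcal/mol.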